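`COc1ccc(S[C@:3]2([F:6])C=CC([N+](=O)[O-])=C[N-]2)cc1`

Start with C3 as drawn. It has four single bonds: one to the fluorine F6, one to a sulfur that leads on to a methoxyphenyl ring, and two inside a six-membered ring. One of those ring bonds goes to a nitrogen with a formal negative charge, and the same ring carries a nitro group on the carbon two bonds away from that nitrogen. The step as drawn is `COc1ccc(S[C@:3]2([F:6])C=CC([N+](=O)[O-])=C[N-]2)cc1>>COc1ccc(S[c:3]2ccc([N+](=O)[O-])cn2)cc1.[F-:6]`. On the right the fluorine has left as fluoride, the ring nitrogen is neutral and the ring is aromatic. Only one bond changes: C3-F6 breaks.

The step drawn here, read from left to right, is an elimination step of a nucleophilic aromatic substitution (the halide leaves the sigma complex).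

From these structures one would expect two opposing pulls on the barrier. The forecaster reasoned that the lone pair on the ring nitrogen should push the fluoride out and that regaining the aromatic ring should help. It argued that the strong carbon-fluorine bond should resist and that a small, hard fluoride should sit poorly in the medium. The forecaster judged that the push should beat the resistance. The forecaster also judged that the regained ring should outweigh the cost of a weakly solvated fluoride and that the step should run downhill.

How high is the climb, then? What follows is electronic energy at ωB97M-V/def2-TZVP on geometries from B3LYP-D3(BJ)/ma-def2-SVP (with p functions on hydrogen) in a conductor-like polarizable continuum model of dimethyl sulfoxide, with each barrier counted from the reactant at its lowest located minimum, wherever nothing else is named; the geometries were optimised in that medium too. For the departure of fluoride from C3, the calculation gives a 5.3 kcal/mol barrier in electronic energy above the reactant at its lowest located minimum at ωB97M-V/def2-TZVP//B3LYP-D3(BJ)/ma-def2-SVP (with p functions on hydrogen) in a conductor-like polarizable continuum model of dimethyl sulfoxide. Concerning the height of this climb, the blind forecast of 8.0 kcal/mol for the barrier in electronic energy above the reactant at its lowest located minimum at ωB97M-V/def2-TZVP//B3LYP-D3(BJ)/ma-def2-SVP (with p functions on hydrogen) in a conductor-like polarizable continuum model of dimethyl sulfoxide came out 2.7 kcal/mol too high.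

A chemist may want that number in other kinds of energy. With zero-point energy included, the step has a 4.6 kcal/mol barrier in electronic energy with zero-point energy above the reactant at its lowest located minimum at ωB97M-V/def2-TZVP//B3LYP-D3(BJ)/ma-def2-SVP (with p functions on hydrogen) in a conductor-like polarizable continuum model of dimethyl sulfoxide. The enthalpy of activation is the heat taken up at constant pressure in going from the reactant to the saddle point. Here the calculation arrives at a 4.6 kcal/mol barrier in enthalpy above the reactant at its lowest located minimum at ωB97M-V/def2-TZVP//B3LYP-D3(BJ)/ma-def2-SVP (with p functions on hydrogen) in a conductor-like polarizable continuum model of dimethyl sulfoxide. Free energy comes next, and the harmonic treatment yields a 5.1 kcal/mol barrier in free energy (harmonic, 1 atm) above the reactant at its lowest located minimum at ωB97M-V/def2-TZVP//B3LYP-D3(BJ)/ma-def2-SVP (with p functions on hydrogen) in a conductor-like polarizable continuum model of dimethyl sulfoxide. Handling the low modes after Grimme yields a 4.8 kcal/mol barrier in free energy (low modes after Grimme, 1 atm) above the reactant at its lowest located minimum at ωB97M-V/def2-TZVP//B3LYP-D3(BJ)/ma-def2-SVP (with p functions on hydrogen) in a conductor-like polarizable continuum model of dimethyl sulfoxide. The standard state is the remaining thing to change. On the molar scale the harmonic treatment comes to a 5.1 kcal/mol barrier in free energy (harmonic, 1 M) above the reactant at its lowest located minimum at ωB97M-V/def2-TZVP//B3LYP-D3(BJ)/ma-def2-SVP (with p functions on hydrogen) in a conductor-like polarizable continuum model of dimethyl sulfoxide. The Grimme treatment on that scale comes to a 4.8 kcal/mol barrier in free energy (low modes after Grimme, 1 M) above the reactant at its lowest located minimum at ωB97M-V/def2-TZVP//B3LYP-D3(BJ)/ma-def2-SVP (with p functions on hydrogen) in a conductor-like polarizable continuum model of dimethyl sulfoxide.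

The starting point of the count is a choice as well. A second one is the minimum at the reactant end of the path. Counted from there, the step has a 5.2 kcal/mol barrier in electronic energy above the minimum at the reactant end of the path at ωB97M-V/def2-TZVP//B3LYP-D3(BJ)/ma-def2-SVP (with p functions on hydrogen) in a conductor-like polarizable continuum model of dimethyl sulfoxide.

What remains is where the step leads. The geometry level assigns it a reaction energy of -10.8 kcal/mol in electronic energy between the minima at the two ends of the path at B3LYP-D3(BJ)/ma-def2-SVP (with p functions on hydrogen) in a conductor-like polarizable continuum model of dimethyl sulfoxide. The path has a reaction energy of -3.4 kcal/mol in electronic energy between the minima at the two ends of the path at ωB97M-V/def2-TZVP//B3LYP-D3(BJ)/ma-def2-SVP (with p functions on hydrogen) in a conductor-like polarizable continuum model of dimethyl sulfoxide. The step has a reaction energy of 0.3 kcal/mol in electronic energy between the separate, relaxed molecules of the two sides at ωB97M-V/def2-TZVP//B3LYP-D3(BJ)/ma-def2-SVP (with p functions on hydrogen) in a conductor-like polarizable continuum model of dimethyl sulfoxide. The blind forecast of -14.0 kcal/mol for the reaction energy in electronic energy between the separate, relaxed molecules of the two sides at ωB97M-V/def2-TZVP//B3LYP-D3(BJ)/ma-def2-SVP (with p functions on hydrogen) in a conductor-like polarizable continuum model of dimethyl sulfoxide came out 14.3 kcal/mol too low.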